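`C[C:8](C)=[N+:2]=[N-:3].C[C:6](C)=[CH2:7]>>C[C:8]1(C)[N:2]=[N:3][CH2:7][C:6]1(C)C`

`C[C:8](C)=[N+:2]=[N-:3].CC(=O)[C:6](C)=[CH2:7]>>CC(=O)[C@:6]1(C)[C:8](C)(C)[N:2]=[N:3][CH2:7]1`

As drawn, from left to right, either reaction is a 1,3-dipolar cycloaddition of a diazo compound to an alkene.

Both reactions use the same diazo compound, `C[C:8](C)=[N+:2]=[N-:3]`: C8 carries two methyl groups and is bonded to N2, which is bonded in turn to the terminal N3. Both alkenes share a methylene end, C7, double-bonded to C6, and C6 carries one methyl group in each. The second substituent on C6 is the one group that is changed: a further methyl group in the methyl member, whose alkene is isobutene, `[CH2:7]=[C:6](C)C`, and an acetyl group in the acetyl member, whose alkene is `[CH2:7]=[C:6](C)C(C)=O`. That group sits directly on C6, an atom at which a new bond forms. In both members two bonds form, C8-C6 and N3-C7, and no bond breaks as drawn. C8-N2 drops to a single bond, and C6-C7 drops to a single bond. The products are pyrazolines, `C[C:6]1(C)[CH2:7][N:3]=[N:2][C:8]1(C)C` for the methyl member and `CC(=O)[C@@:6]1(C)[CH2:7][N:3]=[N:2][C:8]1(C)C` for the acetyl member: each has a ring of five atoms, running C8, N2, N3, C7, C6, with a double bond between the two nitrogens. In each ring C8 bears two methyl groups, and C6 bears its methyl group and the varied group.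

Both kinds of energy rest on the geometries computed at B3LYP-D3(BJ)/def2-SVP, and the harmonic frequencies are computed there too; for either member a barrier is the height above the separated molecules; the level and the medium stay the same throughout: B3LYP-D3(BJ)/def2-SVP, in the gas phase; gaps of 1.0 kcal/mol or less are left uncalled; the free energies are for 298.15 K, each molecule taken as an ideal gas at 1 atm; at the saddle point the two molecules move as one: of two molecules' translation and rotation only one molecule's is left, and the free energy counts that loss where the electronic energy does not. In electronic energy the calculation gives 14.4 kcal/mol for the methyl member and 6.7 kcal/mol for the acetyl member: the two lie 7.7 kcal/mol apart, and the acetyl member has the lower barrier. For the methyl member the barrier in free energy is 28.9 kcal/mol, for the acetyl member it is 22.4 kcal/mol: the acetyl member has the lower one, by 6.5 kcal/mol. With the change of the kind of energy the methyl member's barrier moves by +14.5 kcal/mol and the acetyl member's by +15.7 kcal/mol; the gap, the acetyl member's barrier less the methyl member's, goes from -7.7 kcal/mol to -6.5 kcal/mol: a move of 1.2 kcal/mol. Across 122 counted pairs of 139 reactions in this class, a single barrier moves by a median of 13.7 kcal/mol, the gap of a pair by a median of 0.5 kcal/mol, signs left aside; eight of ten gaps keep within 1.0 kcal/mol; 102 of the pairs have a gap that is called in electronic energy: in free energy the order is kept in 99 of these, turned round in none and too close to call in 3; this pair is one of those counted. Turning to a further pair of the class, the gap in electronic energy carries over to free energy as it is, within 1.0 kcal/mol in eight cases of ten; against a gap's 0.5 kcal/mol, a barrier's own median move is 13.7 kcal/mol: twice as much or more; the 1.0 kcal/mol comes from the spread of the gaps' moves and holds nothing of the error of the harmonic treatment. This pair's own move of the gap, 1.2 kcal/mol, lies beyond the 1.0 kcal/mol of eight in ten; the pair's order holds: the acetyl member has the lower barrier in electronic energy and in free energy.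

How often such an estimate holds was counted on some computed cases of the class; for further cases it may hold less often.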